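What has to happen to the bonds? Two bonds to hydrogen break on `[H]/N=[CH:8]\[CH3:9]`: C8-H8 breaks and C9-H9 breaks. Two bonds to hydrogen form on `C[N:7]=[CH2:4]`: N7-H8 forms and C4-H9 forms. Between the sites that give up hydrogen, C9-C8 rises to a double bond; between the sites that take it up, C4-N7 drops to a single bond. The products are `C[NH:7][CH3:4]` and `[CH2:9]=[C:8]=N`. At the saddle point the reacting atoms H8, C8, C9, H9, C4 and N7 form a ring of six atoms.

Where do the geometries come from? The saddle point and the minima on both sides were optimised at B3LYP-D3(BJ)/def2-SVP in the gas phase; every other level named below is a single point on those structures. A barrier is always a barrier at some level. What has to be known, then, is this: how high is the barrier at the geometry's own level, and what number does each of the other levels put in its place?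

A convention has to be fixed: what follows is electronic energy at B3LYP-D3(BJ)/def2-SVP in the gas phase wherever nothing else is named, with each barrier counted from the separated molecules.

How high is the saddle point above the two molecules? At the geometry's own level the answer is a barrier in electronic energy above the separated molecules at B3LYP-D3(BJ)/def2-SVP in the gas phase that comes to 54.8 kcal/mol. What does the same functional and basis set give once the dispersion term is left out? The single points yield a barrier in electronic energy above the separated molecules at B3LYP/def2-SVP//B3LYP-D3(BJ)/def2-SVP in the gas phase that comes to 59.4 kcal/mol. Next in the list of names stands a barrier in electronic energy above the separated molecules at M06-2X/def2-TZVP//B3LYP-D3(BJ)/def2-SVP in the gas phase that comes to 64.4 kcal/mol. The fourth level returns a barrier in electronic energy above the separated molecules at ωB97M-V/def2-TZVP//B3LYP-D3(BJ)/def2-SVP in the gas phase that comes to 66.2 kcal/mol.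

And how do the two sides of the equation compare in energy? For the geometry's own level the calculation finds a 9.3 kcal/mol reaction energy in electronic energy between the separate, relaxed molecules of the two sides at B3LYP-D3(BJ)/def2-SVP in the gas phase. Leaving the dispersion term aside, one gets a 9.2 kcal/mol reaction energy in electronic energy between the separate, relaxed molecules of the two sides at B3LYP/def2-SVP//B3LYP-D3(BJ)/def2-SVP in the gas phase. The remaining two single points come to an 8.0 kcal/mol reaction energy in electronic energy between the separate, relaxed molecules of the two sides at M06-2X/def2-TZVP//B3LYP-D3(BJ)/def2-SVP in the gas phase and a 9.4 kcal/mol reaction energy in electronic energy between the separate, relaxed molecules of the two sides at ωB97M-V/def2-TZVP//B3LYP-D3(BJ)/def2-SVP in the gas phase.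

What remains to be asked is the size and the direction of each difference in the barrier against the geometry's own level. As for the dispersion term, at B3LYP-D3(BJ)/def2-SVP, in electronic energy, the D3(BJ) dispersion term lowers the barrier, counted from the separated molecules, by 4.6 kcal/mol. For the third level, going from B3LYP-D3(BJ)/def2-SVP to M06-2X/def2-TZVP//B3LYP-D3(BJ)/def2-SVP, in electronic energy in the gas phase, raises the barrier, counted from the separated molecules, by 9.7 kcal/mol. For the fourth, going from B3LYP-D3(BJ)/def2-SVP to ωB97M-V/def2-TZVP//B3LYP-D3(BJ)/def2-SVP, in electronic energy in the gas phase, raises the barrier, counted from the separated molecules, by 11.4 kcal/mol.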